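Question: for the step `C=[C:3]1[C:6](=O)C[C:4](C)=[C:2]1O>>C=[C:3]=[C:2](O)[C:4]1(C)C[C:6]1=O`, what does a reader of the bare structures foresee for the barrier, for the two changing bonds at the transition state and for the position of the saddle point, and what does the calculation give?

The forecaster thought at once of a shift of the carbonyl carbon C6 from one ring carbon to another. In the reactant `C=[C:3]1[C:6](=O)C[C:4](C)=[C:2]1O` five carbons make up the ring. C3 bears the exocyclic methylene group, C6 is the carbonyl carbon, C4 bears the methyl group and C2 bears the hydroxyl group. The drawn structures show that C6-C3 breaks and that C6-C4 forms. The product `C=[C:3]=[C:2](O)[C:4]1(C)C[C:6]1=O` therefore holds a three-membered ring made of C6, the ring methylene carbon and C4, and the exocyclic methylene group, C3 and C2 make up an allene. The four reacting atoms C6, C3, C2 and C4 form a ring of four atoms at the transition state.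

The forecaster reasoned that the energy balance would stand against the forward direction. It reasoned that the reactant would be a comfortable conjugated five-membered ring, while the product would have to carry a three-membered ketone ring and a cumulated pair of double bonds cut off from the carbonyl group. The forecaster judged that the methyl group on C4 and the hydroxyl group on C2 would help a little, but that neither would pay for what the product costs. From this the forecaster inferred that the saddle point should lie toward the product side. The new bond from C6 to C4 was expected to be already fairly short there, and the old bond from C6 to C3 was expected to be clearly stretched but still partly in place. For the barrier the forecaster assumed that acyl shifts of this sort would demand a high price, and it guessed a value on that footing.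

Now the calculation, geometry before energy. It finds that the path has a single stage, and the saddle point has a single imaginary frequency of 572i cm-1. The carbonyl carbon starts with a C6-C3 distance of 1.50 Å at the reactant end of the path and ends with a C6-C4 distance of 1.47 Å at the product end of the path. Between these ends, the calculation places C6-C4 at 1.66 Å and C6-C3 at 2.06 Å at the transition state. For the electronic side of the same geometry, charges are IAO charges and bond orders are Wiberg bond orders in the IAO basis, at B3LYP-D3(BJ)/def2-SVP. The calculation gives a C6-C4 bond order of 0.66 at the transition state and a C6-C3 bond order of 0.37. As a measure of the whole change, the two forming and breaking bonds have made 66% of their change in bond order on average. The carbonyl carbon carries 0.38 e on C6 at the reactant end of the path and 0.35 e on C6 at the transition state.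

The energies come next, and their convention is stated once: what follows is electronic energy at ωB97M-V/def2-TZVP on geometries from B3LYP-D3(BJ)/def2-SVP in the gas phase wherever nothing else is named, with each barrier counted from the minimum at the reactant end of the path. Between the two ends the calculation gives a reaction energy of 63.0 kcal/mol in electronic energy between the minima at the two ends of the path at ωB97M-V/def2-TZVP//B3LYP-D3(BJ)/def2-SVP in the gas phase. For the height of the saddle point, the calculation finds that the same saddle point gives a barrier in electronic energy above the minimum at the reactant end of the path in the gas phase of 90.4 kcal/mol at B3LYP-D3(BJ)/def2-SVP, 90.5 kcal/mol at M06-2X/def2-TZVP and 91.3 kcal/mol at ωB97M-V/def2-TZVP.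

The verdicts can now be taken item by item. On the position of the saddle point: the blind forecast that the transition state would be late holds: the saddle point is late. On the forming bond: the blind forecast of 1.95 Å for C6-C4 at the transition state came out 0.29 Å too long. On the breaking bond: the forecast of 2.15 Å for C6-C3 came out 0.09 Å too long, which counts as a hit. On the barrier: the blind forecast of 55.0 kcal/mol for the barrier in electronic energy above the minimum at the reactant end of the path at ωB97M-V/def2-TZVP//B3LYP-D3(BJ)/def2-SVP in the gas phase came out 36.3 kcal/mol too low.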